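The two molecules are `CC(=O)[CH:6]=[N+:7]=[N-:4]` and `COC[C:8](C)=[CH2:3]`. In the diazo compound, C6 carries one hydrogen and an acetyl group and is joined to N7, which bears the formal positive charge; N4, at the end of the chain, bears the formal negative charge. In the alkene, C3 is a plain methylene end, while C8 carries a methyl group and a methoxymethyl group.

What must happen to reach `COC[C@@:8]1(C)[N:4]=[N:7][C@@H:6](C(C)=O)[CH2:3]1`? C6-C3 forms and N4-C8 forms. These two new bonds close a five-membered ring as drawn in the product. Inside it, C3-C8 drops to a single bond, and C6-N7 drops to a single bond as well. C8 ends up bonded to four non-hydrogen neighbours, and C6 keeps its hydrogen and its acetyl group.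

What does the saddle point look like? There the reacting atoms C6, N7, N4, C8 and C3 form a ring of five atoms, and the calculation describes the acetyl carbonyl group as s-trans to the reacting C6-N7 double bond. The saddle point and the minima on both sides were optimised once, and every other level is a single point on those structures.

How high is the barrier, and what number does each level attach to it? The convention comes before any energy: the level is B3LYP-D3(BJ)/def2-SVP in the gas phase and the energies are given in electronic energy, unless something else is named; a barrier is counted from the separated molecules.

As for the climb itself, the barrier in electronic energy above the separated molecules in the gas phase, always with the saddle point and the minima on both sides as optimised at B3LYP-D3(BJ)/def2-SVP, comes to 11.8 kcal/mol at B3LYP-D3(BJ)/def2-SVP, 15.6 kcal/mol at M06-2X/6-311+G(d,p), 14.2 kcal/mol at M06-2X/6-31G(d) and 16.4 kcal/mol at ωB97X-D/6-311+G(d,p).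

What does the ring closure return? The geometry's own level yields a -31.6 kcal/mol reaction energy in electronic energy between the separate, relaxed molecules of the two sides at B3LYP-D3(BJ)/def2-SVP in the gas phase. The single points start with a -40.8 kcal/mol reaction energy in electronic energy between the separate, relaxed molecules of the two sides at M06-2X/6-31G(d)//B3LYP-D3(BJ)/def2-SVP in the gas phase. Next stands a -36.9 kcal/mol reaction energy in electronic energy between the separate, relaxed molecules of the two sides at M06-2X/6-311+G(d,p)//B3LYP-D3(BJ)/def2-SVP in the gas phase. The remaining single point has a -36.7 kcal/mol reaction energy in electronic energy between the separate, relaxed molecules of the two sides at ωB97X-D/6-311+G(d,p)//B3LYP-D3(BJ)/def2-SVP in the gas phase.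

By how much does each single point differ from the geometry's own level in the barrier? To begin, in electronic energy in the gas phase, the change from B3LYP-D3(BJ)/def2-SVP to M06-2X/6-31G(d)//B3LYP-D3(BJ)/def2-SVP raises the barrier, counted from the separated molecules, by 2.4 kcal/mol. Then, in electronic energy in the gas phase, the change from B3LYP-D3(BJ)/def2-SVP to M06-2X/6-311+G(d,p)//B3LYP-D3(BJ)/def2-SVP raises the barrier, counted from the separated molecules, by 3.9 kcal/mol. Finally, in electronic energy in the gas phase, the change from B3LYP-D3(BJ)/def2-SVP to ωB97X-D/6-311+G(d,p)//B3LYP-D3(BJ)/def2-SVP raises the barrier, counted from the separated molecules, by 4.7 kcal/mol.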